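Question: for the addition of `C[C:1]([NH2:9])=O` to `C[C:4](C)=[CH:2]N` giving `CC(=O)C(C)(C)C(N)N`, which bonds change, how far has each come at the saddle point, and how high is the barrier?

Read the groups off the drawn structures. C4 of the alkene carries two methyl groups, and its neighbour C2 carries one hydrogen and an amino group. In the other reactant, C1 is a carbonyl carbon bearing a methyl group and the amino nitrogen N9. In the product, C1 is bonded to C4 and N9 to C2. The bonds C1-C4 and N9-C2 therefore form, C1-N9 breaks, and C4-C2 drops to a single bond. The four reacting atoms make a ring of four atoms at the transition state.

From the structures alone, the forecaster reasoned that the amino group on C2 should make C4 the nucleophilic carbon of the alkene. It thought that the carbonyl carbon C1 would be its electrophilic counterpart. The forecaster therefore expected C1-C4 to be largely made at the saddle point, with N9 still at a distance from C2. It reasoned that the two methyl groups on C4 should keep the new carbon-carbon bond somewhat long. For the barrier, the forecaster argued that a four-centre addition of a sigma bond to an alkene should be costly. It expected the matched polarity of the partners to reduce that cost, while it thought that charge separation without a solvent would add to it.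

Bond orders (Wiberg, IAO basis) and IAO charges are ours, at B3LYP-D3(BJ)/def2-SVP on the geometries of the RGD1 data set. The saddle point and the energies are that set's own: electronic energies at B3LYP-D3/TZVP in the gas phase, each side as the set optimised it, each molecule on its own. The set assigned the saddle point to this reaction with a trained classifier, and it reports no path followed from it at a DFT level.

The optimised saddle point has 1.70 Å for C1-C4 and 2.15 Å for N9-C2 and 1.57 Å for C1-N9 at the transition state. On the carbon-carbon distance, the forecast of 1.65 Å for C1-C4 came out 0.05 Å too short, which counts as a hit. For the nitrogen-carbon contact the verdict is plain: the forecast of 2.45 Å for N9-C2 came out 0.30 Å too long.

How far has each bond come? In shares of the change, C1-C4 stands at 76% of its change in bond order, and N9-C2 stands at 31% of its change in bond order. The breaking bond comes next: C1-N9 stands at 35% of its change in bond order. The blind forecast that C1-C4 would be further along than N9-C2 at the transition state holds: C1-C4 is further along than N9-C2 at the transition state. As for the former double bond, the calculation finds a bond order of 1.08 for C4-C2 at the transition state. Over the whole set, the three forming and breaking bonds have made 47% of their change in bond order on average, and this is a central transition state.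

Now the energies. The climb comes out as a barrier above the separate reactants that comes to 46.1 kcal/mol. Regarding this height, the blind forecast of 58.0 kcal/mol for the barrier came out 11.9 kcal/mol too high. The two sides compare with a reaction energy of 0.1 kcal/mol. The way back has a 46.0 kcal/mol reverse barrier above the product.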